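Start with the groups on the reacting atoms, as drawn: `CS(=O)(=O)[N:7]=[N+:4]=[N-:6].CO[C:9](C)=[CH2:3]>>CO[C@:9]1(C)[N:7](S(C)(=O)=O)[N:4]=[N:6][CH2:3]1` What sits where? In the azide chain, N7 carries the methanesulfonyl group and is bonded to N4, and N4 is bonded to the terminal N6. You can read a formal plus charge on N4 and a formal minus charge on N6. In the other molecule, C9 bears a methoxy group and a methyl group, and its neighbour C3 is a methylene end with two hydrogens.

Which bonds must change? N7-C9 forms and N6-C3 forms, so a ring of five atoms closes in the product. C9-C3 drops to a single bond, and so does N7-N4. The step drawn here, read from left to right, is a 1,3-dipolar cycloaddition of an azide to an alkene. At the saddle point, the reacting atoms form a ring of five atoms.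

The saddle point and the minima on both sides were optimised at B3LYP-D3(BJ)/def2-SVP, and every other level here is a single point on those geometries. So you have two questions to put. What barrier does each level give for this one saddle point? And how far does each number lie from the one at the geometry's own level?

Unless something else is named, barriers are counted from the separated molecules and given in electronic energy, in the gas phase, at B3LYP-D3(BJ)/def2-SVP. The calculation gives the step a barrier of 7.8 kcal/mol in electronic energy above the separated molecules at B3LYP-D3(BJ)/def2-SVP in the gas phase. Now the single points. The first brings a barrier of 14.5 kcal/mol in electronic energy above the separated molecules at B3LYP/6-31G(d)//B3LYP-D3(BJ)/def2-SVP in the gas phase. Next comes a barrier of 15.8 kcal/mol in electronic energy above the separated molecules at B3LYP/def2-SVP//B3LYP-D3(BJ)/def2-SVP in the gas phase. The third brings a barrier of 14.0 kcal/mol in electronic energy above the separated molecules at M06-2X/6-311+G(d,p)//B3LYP-D3(BJ)/def2-SVP in the gas phase. The fourth brings a barrier of 16.3 kcal/mol in electronic energy above the separated molecules at ωB97M-V/def2-TZVP//B3LYP-D3(BJ)/def2-SVP in the gas phase.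

Now the reaction energies. Where does the product side stand against the reactant side? The calculation puts the step at a reaction energy of -26.0 kcal/mol in electronic energy between the separate, relaxed molecules of the two sides at B3LYP-D3(BJ)/def2-SVP in the gas phase. Among the single points, you first meet a reaction energy of -17.2 kcal/mol in electronic energy between the separate, relaxed molecules of the two sides at B3LYP/6-31G(d)//B3LYP-D3(BJ)/def2-SVP in the gas phase. Next comes a reaction energy of -16.7 kcal/mol in electronic energy between the separate, relaxed molecules of the two sides at B3LYP/def2-SVP//B3LYP-D3(BJ)/def2-SVP in the gas phase. The third entry is a reaction energy of -29.7 kcal/mol in electronic energy between the separate, relaxed molecules of the two sides at M06-2X/6-311+G(d,p)//B3LYP-D3(BJ)/def2-SVP in the gas phase. The fourth is a reaction energy of -26.7 kcal/mol in electronic energy between the separate, relaxed molecules of the two sides at ωB97M-V/def2-TZVP//B3LYP-D3(BJ)/def2-SVP in the gas phase.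

Back to the barrier, then, and to the second question. What separates each level from the geometry's own? Take the levels in the order you have just followed.

Going from B3LYP-D3(BJ)/def2-SVP to B3LYP/6-31G(d)//B3LYP-D3(BJ)/def2-SVP, in electronic energy in the gas phase, raises the barrier, counted from the separated molecules, by 6.7 kcal/mol. What about the dispersion term, taken by itself? At B3LYP-D3(BJ)/def2-SVP, in electronic energy, the D3(BJ) dispersion term lowers the barrier, counted from the separated molecules, by 8.0 kcal/mol. And the two remaining levels? Going from B3LYP-D3(BJ)/def2-SVP to M06-2X/6-311+G(d,p)//B3LYP-D3(BJ)/def2-SVP, in electronic energy in the gas phase, raises the barrier, counted from the separated molecules, by 6.2 kcal/mol. Going from B3LYP-D3(BJ)/def2-SVP to ωB97M-V/def2-TZVP//B3LYP-D3(BJ)/def2-SVP, in electronic energy in the gas phase, raises the barrier, counted from the separated molecules, by 8.5 kcal/mol.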